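`COC(=O)[N-:8][N+:7](C)=[CH2:6].C[Se][CH:9]=[CH2:2]>>COC(=O)[N:8]1[N:7](C)[CH2:6][CH2:2][C@@H:9]1[Se]C`

`COC(=O)[N-:8][N+:7](C)=[CH2:6].C[CH:9]=[CH2:2]>>COC(=O)[N:8]1[N:7](C)[CH2:6][CH2:2][C@H:9]1C`

The two reactions shown share their class: either one, taken from left to right as drawn, is a 1,3-dipolar cycloaddition of an azomethine imine to an alkene.

One group is changed between the two structures: the alkene of the methylseleno member bears a methylseleno group on C9, and the alkene of the methyl member bears a methyl group on that atom. The left-hand side of each reaction holds two separate molecules. One is the azomethine imine, in which N7 carries a positive formal charge and a double bond to the methylene carbon C6, while N8 carries a negative formal charge and a methoxycarbonyl group. The other is the alkene, whose methylene end C2 is double-bonded to C9. The right-hand side of each reaction holds one molecule. It has a new bond C6-C2 and a new bond N8-C9, and both formal charges are gone. The C6-N7 double bond drops to a single bond, and the C2-C9 double bond drops to a single bond. Each product contains a five-membered ring of two nitrogen and three carbon atoms. On both sides the changed group stands directly on C9, an atom whose bonds change: on the left-hand side C9 is an alkene carbon, and on the right-hand side it is the ring carbon bonded to N8.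

Either member's reaction energy is a difference between the separate, relaxed molecules of the two sides: right-hand side less left-hand side; which member has the lower, that is the more negative, reaction energy is said only for differences above 1.0 kcal/mol; reactants and products keep the structures optimised at B3LYP-D3(BJ)/def2-SVP, where their harmonic frequencies are computed as well; the four reaction energies are computed at B3LYP-D3(BJ)/def2-SVP for the gas phase; free energy is meant at 298.15 K, with each molecule as an ideal gas at 1 atm; where two molecules become one, the free motion of two is traded for vibration in one, and the entropy so lost puts the reaction energy in free energy above the electronic one. The methylseleno member's reaction energy in electronic energy amounts to -52.3 kcal/mol, the methyl member's to -50.8 kcal/mol, so that the methylseleno member lies 1.5 kcal/mol lower. In free energy, -34.2 kcal/mol is computed as the reaction energy of the methylseleno member, -32.0 kcal/mol as that of the methyl member, so that the methylseleno member lies 2.2 kcal/mol lower. Subtracting the methylseleno member's reaction energy from the methyl member's gives the energy of a formal exchange: the methyl member's reaction forwards, the methylseleno member's backwards. From electronic energy to free energy, +18.1 kcal/mol is the shift of the methylseleno member's reaction energy and +18.8 kcal/mol that of the methyl member's; the difference between the two changes by 0.7 kcal/mol, from +1.5 kcal/mol to +2.2 kcal/mol. In this class, where 113 pairs of 146 reactions are counted, the median shift of a reaction energy is 18.5 kcal/mol in size, the median change of a difference 0.6 kcal/mol; eight in ten differences change by 1.0 kcal/mol or less; for the 82 pairs that can be ranked in electronic energy, the ranking in free energy is the same in 72, reversed in none and too close to call in 10; this pair is part of that count. Given a further pair from this class, no correction is applied: the difference in electronic energy is taken over in free energy, and eight times out of ten that misses by 1.0 kcal/mol or less; of the 82 ranked pairs the ranking survives in 72; the 0.6 kcal/mol of a difference compares with 18.5 kcal/mol for a reaction energy on its own: at least double; what is measured is the change of the kind of energy, not the error of the harmonic treatment. Held against that rule, this pair's difference changes by 0.7 kcal/mol, within the rule's 1.0 kcal/mol; and the methylseleno member keeps the lower reaction energy from electronic energy to free energy.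

How often such an estimate holds was counted on some computed cases of the class; for further cases it may hold less often.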